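The bonds at stake in `CS[C:8]([O:1][CH2:9][C:4](C(F)F)=[CH2:6])=[S:7]>>CS[C:8](=[O:1])[S:7][CH2:6][C:4](C(F)F)=[CH2:9]` are S7-C6, which forms, and O1-C9, which breaks. In the reactant, C8 is a thiocarbonyl carbon: it carries a double bond to S7, a single bond to O1 and a methylthio group. O1 links C8 to the methylene carbon C9, and C9 is bonded to C4. C4 is the middle carbon of the allyl part; it bears a difluoromethyl group and a double bond to the terminal methylene carbon C6. The atoms S7, C8, O1, C9, C4 and C6 make up a chain whose two ends are the atoms being joined, and at the transition state these six atoms form a ring with a boat shape. In the same step, C8-O1 rises to a double bond and S7-C8 drops to a single bond, while C9-C4 rises to a double bond and C4-C6 drops to a single bond. In the product, C8 is a carbonyl carbon bonded to two sulfur atoms, S7 links it to the methylene carbon C6, and C9 is the terminal methylene carbon. This reaction's class has a card (the numbers of one class's reactions, counted together), which rests on 40 reactions of our own computing; each is, as drawn, a [3,3] rearrangement of an O-allylic thiono compound to the S-allylic thiolo compound, drawn as one step; these reactions all start from an O-allylic S-methyl xanthate, N,N-dimethylthionocarbamate, O-methyl thionocarbonate or thionoester, and bear on the allyl part no group, one group on the middle carbon, or two methyl groups on the carbon that bears oxygen or the far end carbon; the card takes, of each reaction, the path that passes through a boat-shaped saddle point. All energies here are electronic, at ωB97M-V/def2-TZVP//B3LYP-D3(BJ)/def2-SVP in the gas phase, and a barrier is measured from the minimum at the reactant end of the path. The card's barriers have a median of 31.5 kcal/mol; eight of ten lie between 26.7 kcal/mol and 34.3 kcal/mol. For a member left out, the estimate by the others' median lies 2.1 kcal/mol from its calculated barrier on the mean; it comes within two kcal/mol for 65% of the members. Left out in its turn, this reaction is given 31.5 kcal/mol. 29.1 kcal/mol is the barrier from this reaction's own calculation. This reaction's barrier falls inside the span of eight of ten of the card's barriers. 2.4 kcal/mol too high: so the estimate came out, a miss about as large as the card's mean error of 2.1 kcal/mol. At the saddle point, S7-C6: between 2.43 Å and 2.67 Å in eight of ten of the card's reactions, 2.58 Å by the card's estimate, 2.47 Å in the calculation; O1-C9: between 1.83 Å and 1.94 Å in eight of ten of the card's reactions, 1.90 Å by the card's estimate, 1.84 Å in the calculation.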